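Two groups stand ready on the left of `Clc1ccc(-c2ccc[n:1]c2)cc1.C[C:7](=[O:4])[O:9][OH:3]>>Clc1ccc(-c2ccc[n+:1]([O-:3])c2)cc1.C[C:7]([OH:4])=[O:9]`: the ring nitrogen N1 of the pyridine and the peroxy end of the peracid, where O3 carries H3.

The step drawn here, read from left to right, is an oxidation of a pyridine at nitrogen to its N-oxide by a peracid.

What sits at the nitrogen? The pyridine is a six-membered ring with one nitrogen. That nitrogen, N1, carries no hydrogen and no formal charge as drawn. The ring carbon two bonds from N1 bears a chlorophenyl group, with the chlorine on the phenyl carbon opposite the link between the two rings.

What sits at the oxygens of the peracid? O3 is bonded to H3 and to O9. O9 is bonded to C7, and C7 also carries O4 by a double bond and a methyl group.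

Which bonds are new on the product side? Two bonds form. N1-O3 is one of them, and across this new bond N1 carries a formal positive charge and O3 a formal negative charge. H3-O4 is the other, which makes O4 a hydroxyl oxygen.

Which bonds are gone? Two bonds break, O3-O9 and O3-H3. N1 is the one atom bonded to O3 on the product side.

What becomes of C7 and its oxygens? C7-O4 drops to a single bond, and O9-C7 rises to a double bond. The peroxide oxygen O9 of the peracid is the carbonyl oxygen of the second product, acetic acid. The first product is the pyridine with O3 on its nitrogen.

Geometries, harmonic frequencies and energies are all computed at B3LYP-D3(BJ)/def2-SVP in the gas phase; both reaction energies are differences between the separate, relaxed molecules of the two sides, product side less reactant side; throughout this class two molecules become two others; 298.15 K, every species an ideal gas at 1 atm.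

This step's reaction energy is -25.6 kcal/mol in electronic energy and -24.6 kcal/mol in free energy: a correction of +1.0 kcal/mol.

By itself the entropy term is +0.5 kcal/mol: no molecule is gained or lost, so little free motion is traded for vibration or back; the rest of the correction, +0.5 kcal/mol, is zero-point energy and thermal enthalpy.

Across all classes, over 2,071 computed steps in which two molecules become two others (none larger than 23 non-hydrogen atoms), around a median of +1.9 kcal/mol, four in five of the corrections lie from +0.1 kcal/mol to +3.7 kcal/mol; for a similar step of a class not counted here: add 1.9 kcal/mol to its electronic reaction energy; margin 1.8 kcal/mol. A step run backwards has the opposite correction, though, so that estimate holds only for steps like those counted.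

Narrowed to this class (58 counted steps) the median correction is +1.0 kcal/mol and four in five fall between +0.8 kcal/mol and +1.7 kcal/mol; this step lies inside that range.

The class's rule gives a further step's reaction energy in free energy as its electronic reaction energy plus 1.0 kcal/mol, give or take 0.7 kcal/mol (how far that range reaches from its median); the two margins come from how far the corrections scatter; the error of the level itself is in neither.

For this step the coarser estimate is -23.7 kcal/mol, the computed value -24.6 kcal/mol: 0.9 kcal/mol away, inside the coarser rule's margin of 1.8 kcal/mol.

The class's rule on this step: -25.6 kcal/mol plus 1.0 kcal/mol gives -24.6 kcal/mol, which is the computed value to the tenth; of the two the class's rule lands nearer.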